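`C=C/[CH:1]=[N+:6](/C)[O-:5].CCO[C:8]#[CH:3]>>C=C[C@@H:1]1[N:6](C)[O:5][C:8](OCC)=[CH:3]1`

`CC(=O)/[CH:1]=[N+:6](/C)[O-:5].CCO[C:8]#[CH:3]>>CCO[C:8]1=[CH:3][C@H:1](C(C)=O)[N:6](C)[O:5]1`

Read from left to right, both reactions drawn here are of one class: each is a 1,3-dipolar cycloaddition of a nitrone to an alkyne.

The vinyl member and the acetyl member share the same alkyne and the same nitrone core. The alkyne is ethoxyacetylene, with an ethoxy group on C8 and a hydrogen on the terminal carbon C3. The nitrone has a formal positive charge on N6, which bears a methyl group, and a formal negative charge on O5; C1 is joined to N6 by a double bond and bears one hydrogen. In the single step of each reaction, the new bond C1-C3 forms and the new bond O5-C8 forms. C1-N6 drops to a single bond. C3-C8, a triple bond in the alkyne, is drawn as a double bond in the product. No drawn bond breaks, and the product carries no formal charges on N6 and O5. The one group that differs is the substituent on C1: a vinyl group in the vinyl member, and an acetyl group, attached through its carbonyl carbon, in the acetyl member. This group sits directly on an atom that acquires a new bond, and none of its own bonds is drawn as changing. Each product is a five-membered ring of C1, C3, C8, O5 and N6 that keeps all of these substituents.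

Both members' barriers are counted from the separated molecules; all barriers here are electronic energies in the gas phase; a gap is called only where it is larger than 1.0 kcal/mol; one set of geometries, from B3LYP-D3(BJ)/def2-SVP, serves both levels. At B3LYP-D3(BJ)/def2-SVP, the vinyl member has a barrier of 8.4 kcal/mol and the acetyl member one of 5.7 kcal/mol; the gap is 2.7 kcal/mol, and the lower barrier is the acetyl member's. For the vinyl member the barrier at B3LYP-D3(BJ)/def2-TZVP is 13.7 kcal/mol, for the acetyl member it is 10.8 kcal/mol: the acetyl member has the lower one, by 2.9 kcal/mol. Between B3LYP-D3(BJ)/def2-SVP and B3LYP-D3(BJ)/def2-TZVP the two barriers move by +5.3 kcal/mol (the vinyl member) and +5.1 kcal/mol (the acetyl member); taken as the acetyl member's barrier less the vinyl member's, the gap is -2.7 kcal/mol at B3LYP-D3(BJ)/def2-SVP and -2.9 kcal/mol at B3LYP-D3(BJ)/def2-TZVP, a move of 0.2 kcal/mol. Over 266 counted pairs, made of 274 reactions of this class, a single barrier moves by a median of 4.9 kcal/mol, the gap of a pair by a median of 0.4 kcal/mol, signs left aside; eight of ten gaps keep within 0.8 kcal/mol; counted over the 183 pairs whose gap is called at B3LYP-D3(BJ)/def2-SVP: the same order at B3LYP-D3(BJ)/def2-TZVP in 165, the other order in none, too close to call in 18; this pair is one of those counted. For a further pair of this class, the gap at B3LYP-D3(BJ)/def2-SVP stands for the gap at B3LYP-D3(BJ)/def2-TZVP, give or take 0.8 kcal/mol in eight cases of ten; a single barrier is another matter: its median move, 4.9 kcal/mol, is at least twice the gap's, 0.4 kcal/mol; none of these numbers says how accurate either level is. Worked on this pair: a move of 0.2 kcal/mol, within the 0.8 kcal/mol that eight of ten keep; the order of the two holds, with the acetyl member the lower at B3LYP-D3(BJ)/def2-SVP as at B3LYP-D3(BJ)/def2-TZVP.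

How often such an estimate holds was counted on some computed cases of the class; for further cases it may hold less often.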